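What happens along the path of `[CH2:7]=[NH+:5][CH2-:1].CCC/[CH:6]=[CH:4]/C>>CCC[C@@H:6]1[CH2:1][NH:5][CH2:7][C@H:4]1C`, and how high is its barrier?

Let us begin with the bonds. Two new bonds form, C7-C4 and C1-C6. C7-N5 drops to a single bond, and C4-C6 drops to a single bond. As drawn, no bond is lost outright: each of the carbons C1, C4, C6 and C7 keeps the neighbours it started with and gains one.

The step drawn here, read from left to right, is a 1,3-dipolar cycloaddition of an azomethine ylide to an alkene.

Now read the two partners. In `[CH2:7]=[NH+:5][CH2-:1]` the atoms C7, N5 and C1 form a chain: C7 is double-bonded to N5, N5 carries a hydrogen and a formal positive charge, and C1 carries a formal negative charge. In `CCC/[CH:6]=[CH:4]/C` C4 and C6 share the double bond, drawn trans, with a methyl group on C4 and a propyl chain on C6. The two ends of the chain are the atoms that find new partners: C7 goes to C4, the carbon with the methyl group, and C1 goes to C6, the carbon with the propyl chain.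

The product `CCC[C@@H:6]1[CH2:1][NH:5][CH2:7][C@H:4]1C` holds a ring of five atoms. Going round it one meets C1, N5, C7, C4 and C6. N5 is neutral and keeps its hydrogen, and the methyl group and the propyl chain stay where they were. The transition state on this path is endo, with methyl as the reference group.

Two conventions come next. Here energies are given in electronic energy at B3LYP-D3(BJ)/def2-SVP in the gas phase and a barrier is counted from the complex of the two partners, unless something else is named. Also, the bond orders are of Wiberg's kind, in the IAO basis.

Now take C7-C4 and C1-C6 as the two bonds to watch: at 24% of the stretch of the path in which the bonds change, the electronic energy at B3LYP-D3(BJ)/def2-SVP in the gas phase is 3.9 kcal/mol above the complex of the two partners, with C7-C4 at 2.59 Å (bond order 0.16), C1-C6 at 2.63 Å (0.16).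

Where does the transition state lie? The transition state lies at 35% of the stretch of the path in which the bonds change.

How high does it stand? The climb comes out as a 4.5 kcal/mol barrier at B3LYP-D3(BJ)/def2-SVP in the gas phase, in electronic energy, above the complex of the two partners. Beside it stands a 5.9 kcal/mol barrier at ωB97M-V/def2-TZVP//B3LYP-D3(BJ)/def2-SVP in the gas phase, in electronic energy, above the complex of the two partners.

How far have the forming bonds come at that point? At the transition state the two forming bonds stand, on average, at 24% of their change in bond order; under 40% counts as early and over 60% as late, so it is early; the per cent of the stretch measures something else, the place on the way.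

The path runs in one stage.

Return to C7-C4 and C1-C6: at 97% of the stretch of the path in which the bonds change, the electronic energy at B3LYP-D3(BJ)/def2-SVP in the gas phase is 45.1 kcal/mol below the complex of the two partners, with C7-C4 at 1.68 Å (bond order 0.93), C1-C6 at 1.79 Å (0.90).

At 97% of that stretch the path is not yet at its end: the energy there lies 14.9 kcal/mol above the minimum at the product end of the path. The calculation gives a -60.0 kcal/mol reaction energy at B3LYP-D3(BJ)/def2-SVP in the gas phase, in electronic energy, between the minima at the two ends of the path. On the same geometries the more reliable ωB97M-V/def2-TZVP gives this step a reaction energy of -68.0 kcal/mol.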